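The structures as drawn put a vinyl group on the carbon of the nitrile oxide, and a methyl group and an oxazole ring on the carbonyl carbon of the ketone: `C=C[C:6]#[N+:2][O-:9].C[C:8](c1ncco1)=[O:4]>>C=C[C:6]1=[N:2][O:9][C@@:8](C)(c2ncco2)[O:4]1`. The step drawn here, read from left to right, is a 1,3-dipolar cycloaddition of a nitrile oxide to a carbonyl group.

The nitrile oxide `C=C[C:6]#[N+:2][O-:9]` offers a reacting chain of three atoms, C6, N2 and O9, with C6 triply bound to N2, the formal positive charge on N2 and the formal negative charge on O9. The molecule is neutral overall. C6 carries one further substituent, the vinyl group, and the carbon-carbon double bond of that group stands outside the list of bonds that change. The ketone `C[C:8](=[O:4])c1ncco1` offers the double bond between C8 and O4. C8 bears the methyl group and the oxazole ring, which is attached through the ring carbon lying between the ring nitrogen and the ring oxygen; the atoms of that ring also stand outside the bonds that change. O4 is bound to C8 alone.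

Two bonds form, and they join the ends of the chain to the two atoms of the carbonyl group: C6-O4 closes at one end of the chain and O9-C8 at the other. C6-N2 drops to a double bond, and O4-C8 drops to a single bond. The product `C=C[C:6]1=[N:2][O:9][C@@:8](C)(c2ncco2)[O:4]1` holds a new five-membered ring, a dioxazole, in which C8 carries two ring oxygens beside its methyl group and oxazole ring and is a stereocentre, drawn as one configuration; C6 keeps the vinyl group, and both formal charges are gone.

Geometries from B3LYP-D3(BJ)/def2-SVP; on them electronic energies in the gas phase, barriers from the separated molecules. This step's barrier is 8.1 kcal/mol at B3LYP-D3(BJ)/def2-SVP and 11.2 kcal/mol at ωB97M-V/def2-TZVP: it moves by +3.1 kcal/mol. In its class, 47 steps computed alike, the same change comes to +2.2 kcal/mol in the median and to between +1.5 kcal/mol and +3.0 kcal/mol in eight of ten: this step lies over the upper end of that span. For a next step of this class computed alike: add the class's median to the barrier at B3LYP-D3(BJ)/def2-SVP and allow for 0.8 kcal/mol: in eight of ten or more of these steps the sum lay that near the barrier at ωB97M-V/def2-TZVP. This step's own sum, 10.3 kcal/mol, misses its barrier at ωB97M-V/def2-TZVP by 0.9 kcal/mol: more than the allowance; taken as it is, the barrier at B3LYP-D3(BJ)/def2-SVP misses that at ωB97M-V/def2-TZVP by 3.1 kcal/mol; this step is itself among the 47 steps counted.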